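At the reactant end of the path, before any bond has started to change, the step stands as drawn: `CCOC(=O)[C:3]([CH:7]=[CH2:2])=[N+:1]=[N-:5]>>CCOC(=O)[C:3]1=[CH:7][CH2:2][N:5]=[N:1]1`. The step drawn here, read from left to right, is a 1,5-electrocyclisation of a vinyldiazo compound to a 3H-pyrazole. The reactant `[CH2:2]=[CH:7][C:3](=[N+:1]=[N-:5])C(=O)OCC` is an open-chain molecule built around C3, a carbon that carries no hydrogen and has three neighbours: N1 of the diazo group, C7 of the vinyl group and the carbonyl carbon of an ethyl ester group. The diazo group is drawn with a double bond from C3 to N1 and a second double bond from N1 to N5, with a formal positive charge on N1 and a formal negative charge on the terminal atom N5. The vinyl group consists of C7, which bears one hydrogen, doubly bonded to C2, a methylene end with two hydrogens. The atoms C2, C7, C3, N1 and N5 make up a chain of five, and its two ends, C2 and N5, are unbonded in the reactant.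

The product `CCOC(=O)[C:3]1=[CH:7][CH2:2][N:5]=[N:1]1` is a five-membered ring that runs C3, C7, C2, N5, N1 and back to C3. Setting the two structures side by side gives the changes. C2-N5 forms; it is the one new bond of the step, and it closes the ring. C7-C3 rises to a double bond. C2-C7 drops to a single bond. No bond breaks as drawn: every atom of the reactant stays joined to the neighbours it started with. N1 and N5 are joined by a double bond in both drawings. In the drawing of the product, N1 is singly bonded to C3, and both formal charges are gone. No hydrogen moves in the step: C2 keeps two hydrogens and is now a ring methylene bonded to C7 and N5, and C7 keeps its one hydrogen.

Of the five atoms of the chain, C3 alone bears a group other than hydrogen, and that group is the ester, which stays on C3 from end to end. The new bond joins a methylene end that carries no substituent to a terminal nitrogen that carries none. C3 stands two bonds from C2 through C7 and two bonds from N5 through N1. The ethyl part of the ester group takes part in none of these changes. Counted from the minimum at the reactant end of the path, the energies are electronic, at B3LYP-D3(BJ)/def2-SVP in the gas phase; how far a bond has come is measured by the share made of its change in Wiberg bond order from end to end of the path. The barrier comes to 29.1 kcal/mol, the reaction energy to +1.1 kcal/mol. At the saddle point C2-N5 measures 2.14 Å (bond order 0.48). 43%: so far the forming bond has come at the saddle point; over 58 steps of the class, computed alike, the median is 41%, and the middle eight tenths run from 38% to 43%: this step lies at the upper edge of that span. These steps split at their median reaction energy, -2.4 kcal/mol: the half with the lower reaction energies has its saddle points at a median of 40%, the other half at 42%: in this class the bonds have come less far at the saddle points of the steps with the lower reaction energies; this step is of the half with the higher reaction energies. Beside two other classes computed alike, from the most downhill on, each with its median reaction energy and the median of how far the bonds have come at its saddle points: a 1,3-dipolar cycloaddition of a nitrone to an alkyne, 223 steps: -43.3 kcal/mol, 31%; a [3,3]-sigmatropic rearrangement of an allylic cyanate or thiocyanate to an isocyanate or isothiocyanate, 162 steps: -29.8 kcal/mol, 38%; this step's class, 58 steps: -2.4 kcal/mol, 41%. On the same geometries the more reliable ωB97M-V/def2-TZVP gives this step a reaction energy of -6.7 kcal/mol. In electronic energy the step is therefore downhill, not uphill. At ωB97M-V/def2-TZVP the median reaction energy for this step's class would be about -9 kcal/mol in place of -2.4 kcal/mol.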